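Question: how high is the barrier of the step `C[Si](C)(C)C/[CH:1]=[CH:5]\[O:7][CH2:2][C:8]#[CH:9]>>C[Si](C)(C)C[C@@H:1]([CH:9]=[C:8]=[CH2:2])[CH:5]=[O:7]`, and which number does the word barrier cover? Start with the groups on the reacting atoms. C1 carries a trimethylsilylmethyl group and is doubly bonded to C5, and C5 carries O7. O7 is joined to the methylene carbon C2, which is joined to C8 of a triple bond whose other end, C9, carries one hydrogen. Going from left to right, C1-C9 forms and O7-C2 breaks. In the same step C5-O7 rises to a double bond, C1-C5 drops to a single bond, C2-C8 rises to a double bond and C8-C9 drops to a double bond. The reacting atoms form a ring of six atoms at the transition state.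

The step drawn here, read from left to right, is a propargyl Claisen-type [3,3]-sigmatropic rearrangement to an allene.

The forecaster reasoned that the group on C1 would offer scant electronic help at the forming bond. The forecaster reasoned that the linear propargyl unit could not relax as an allyl group would, and it expected a barrier somewhat above that of the parent allyl case. The forecaster argued that the carbon-oxygen double bond of the aldehyde should be much stronger than the carbon-oxygen single bond lost. It expected the allene to cost energy, and it judged the step downhill by less than an ordinary allyl case.

Unless something else is named, an energy here is an electronic energy at ωB97M-V/def2-TZVP on geometries from B3LYP-D3(BJ)/def2-SVP in the gas phase, and a barrier is counted from the reactant at its lowest located minimum. The bare electronic energy is the starting point, and for this saddle point the calculation yields a barrier of 32.7 kcal/mol in electronic energy above the reactant at its lowest located minimum at ωB97M-V/def2-TZVP//B3LYP-D3(BJ)/def2-SVP in the gas phase. On the height of the climb, the blind forecast of 31.0 kcal/mol for the barrier in electronic energy above the reactant at its lowest located minimum at ωB97M-V/def2-TZVP//B3LYP-D3(BJ)/def2-SVP in the gas phase came out 1.7 kcal/mol too low, which counts as a hit.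

The kind of energy is the first thing to vary. With zero-point energy included, the figure becomes a barrier of 30.9 kcal/mol in electronic energy with zero-point energy above the reactant at its lowest located minimum at ωB97M-V/def2-TZVP//B3LYP-D3(BJ)/def2-SVP in the gas phase. The enthalpy comes out as a barrier of 30.5 kcal/mol in enthalpy above the reactant at its lowest located minimum at ωB97M-V/def2-TZVP//B3LYP-D3(BJ)/def2-SVP in the gas phase. The harmonic treatment then brings a barrier of 32.6 kcal/mol in free energy (harmonic, 1 atm) above the reactant at its lowest located minimum at ωB97M-V/def2-TZVP//B3LYP-D3(BJ)/def2-SVP in the gas phase. Treating the low modes after Grimme brings a barrier of 31.7 kcal/mol in free energy (low modes after Grimme, 1 atm) above the reactant at its lowest located minimum at ωB97M-V/def2-TZVP//B3LYP-D3(BJ)/def2-SVP in the gas phase.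

The standard state for a dissolved species fixes its concentration at unit molarity, where that of a gas fixes a pressure. On that footing the harmonic figure is a barrier of 32.6 kcal/mol in free energy (harmonic, 1 M) above the reactant at its lowest located minimum at ωB97M-V/def2-TZVP//B3LYP-D3(BJ)/def2-SVP in the gas phase. The figure with the Grimme low modes is a barrier of 31.7 kcal/mol in free energy (low modes after Grimme, 1 M) above the reactant at its lowest located minimum at ωB97M-V/def2-TZVP//B3LYP-D3(BJ)/def2-SVP in the gas phase.

The next variation keeps the structures and changes the method. The barrier in electronic energy above the reactant at its lowest located minimum in the gas phase, always with the saddle point and the minima on both sides as optimised at B3LYP-D3(BJ)/def2-SVP, comes to 27.3 kcal/mol at B3LYP-D3(BJ)/def2-SVP, 28.1 kcal/mol at B3LYP/6-31G(d), 33.1 kcal/mol at ωB97X-D/def2-TZVP and 32.7 kcal/mol at ωB97M-V/def2-TZVP. Set against B3LYP-D3(BJ)/def2-SVP, B3LYP/6-31G(d)//B3LYP-D3(BJ)/def2-SVP moves the barrier, counted from the reactant at its lowest located minimum, by 0.8 kcal/mol, which counts as about the same, both in electronic energy in the gas phase. In the same way, set against B3LYP-D3(BJ)/def2-SVP, ωB97X-D/def2-TZVP//B3LYP-D3(BJ)/def2-SVP raises the barrier, counted from the reactant at its lowest located minimum, by 5.8 kcal/mol, both in electronic energy in the gas phase.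

What remains is where the step leads. The path closes with a reaction energy in electronic energy between the minima at the two ends of the path at ωB97M-V/def2-TZVP//B3LYP-D3(BJ)/def2-SVP in the gas phase that comes to -20.2 kcal/mol. The geometry's own method gives a reaction energy in electronic energy between the minima at the two ends of the path at B3LYP-D3(BJ)/def2-SVP in the gas phase that comes to -21.9 kcal/mol. The two sides taken apart show a reaction energy in electronic energy between the separate, relaxed molecules of the two sides at ωB97M-V/def2-TZVP//B3LYP-D3(BJ)/def2-SVP in the gas phase that comes to -21.2 kcal/mol. The blind forecast of -13.0 kcal/mol for the reaction energy in electronic energy between the separate, relaxed molecules of the two sides at ωB97M-V/def2-TZVP//B3LYP-D3(BJ)/def2-SVP in the gas phase came out 8.2 kcal/mol too high.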